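`C[C@H:9]1[C:3](=[O:7])[CH2:8][CH:5]=[C:2]1c1ccccc1F>>C/[CH:9]=[C:2](\c1ccccc1F)[CH:5]=[CH2:8].[C-:3]#[O+:7]` and `C[C@@H:9]1[C:3](=[O:7])[CH2:8][CH:5]=[C:2]1C(=O)C(F)(F)F>>C/[CH:9]=[C:2](\C(=O)C(F)(F)F)[CH:5]=[CH2:8].[C-:3]#[O+:7]`.

Taken from left to right as drawn, the one reaction is a cheletropic loss of carbon monoxide from a cyclic ketone to a diene and so is the other.

One group is swapped between the two structures: the 2-fluorophenyl member carries a 2-fluorophenyl group on C2, the trifluoroacetyl member a trifluoroacetyl group on that same atom. The left-hand side of each member is one molecule, a five-membered ring with a ketone in it. Its ring atoms in sequence are C9, C3, C8, C5 and C2, with O7 on C3 and the ring double bond between C2 and C5. The right-hand side of each member is two molecules: an open-chain diene, whose chain is C9, C2, C5, C8, and carbon monoxide, made of C3 and O7. Two bonds are gone on the right: C9-C3 breaks and C8-C3 breaks. C9-C2 rises to a double bond, and C5-C8 rises to a double bond. C2-C5 drops to a single bond. C3-O7 rises to a triple bond. On both sides the swapped group sits on C2, an end of both C9-C2 and C2-C5, so it stands directly on an atom whose bonds change. C2 is next to C9, an end of the broken C9-C3 bond.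

The structures of reactants and products were optimised once, in the gas phase, and both media use them; one definition serves both members: right-hand side less left-hand side, taken between the separate, relaxed molecules of the two sides; reaction energies are ranked with their signs, the more negative being the lower, and not ranked at 1.0 kcal/mol or less apart; neither the kind of energy nor the level changes: each number is an electronic reaction energy at B3LYP-D3(BJ)/def2-SVP.

In the gas phase, 30.4 kcal/mol is computed as the reaction energy of the 2-fluorophenyl member, 33.9 kcal/mol as that of the trifluoroacetyl member; the 2-fluorophenyl member's reaction energy is the lower of the two, by 3.5 kcal/mol.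

In a conductor-like polarizable continuum model of toluene the reaction energy of the 2-fluorophenyl member is 31.4 kcal/mol and that of the trifluoroacetyl member 35.4 kcal/mol; the two differ by 4.0 kcal/mol, with the 2-fluorophenyl member the lower.

Run the trifluoroacetyl member's reaction forwards and the 2-fluorophenyl member's backwards, on paper: the energy of that exchange is the trifluoroacetyl member's reaction energy less the 2-fluorophenyl member's.

On going from the gas phase to the conductor-like model of toluene the reaction energy of the 2-fluorophenyl member shifts by +1.0 kcal/mol, the one of the trifluoroacetyl member by +1.5 kcal/mol; the difference was +3.5 kcal/mol and becomes +4.0 kcal/mol: a change of 0.5 kcal/mol.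

For 320 pairs from 264 reactions of the class, the median shift of a reaction energy is 1.3 kcal/mol in size, the median change of a difference 0.2 kcal/mol; eight in ten differences change by 0.4 kcal/mol or less; for the 192 pairs that can be ranked in the gas phase, the ranking in the conductor-like model of toluene is the same in 178, reversed in none and too close to call in 14; this pair is part of that count.

In the case of one more pair from this class, carry the difference in the gas phase over unchanged; eight times out of ten the difference in the conductor-like model of toluene lies within 0.4 kcal/mol of that; the lower member stays the lower in 178 of 192 pairs that can be ranked; for a single reaction energy the median shift is 1.3 kcal/mol, two times the difference's 0.2 kcal/mol or more; the counts compare one setting with the other and give no verdict on the continuum model.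

This pair's own difference changes by 0.5 kcal/mol between the two settings, outside the rule's 0.4 kcal/mol; the ranking is the same both times: the 2-fluorophenyl member lies lower in the gas phase and in the conductor-like model of toluene.

How often such an estimate holds was counted on some computed cases of the class; for further cases it may hold less often.

On the same geometries the more reliable ωB97M-V/def2-TZVP gives gas-phase reaction energies of +25.1 kcal/mol for the 2-fluorophenyl member and +29.0 kcal/mol for the trifluoroacetyl member.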